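The forecaster had the structures and nothing else. It saw the two molecules, the bonds that change, the level of theory and the medium. It saw no number of the calculation. I start from the same place, with the step as drawn: `CCC[C:2]([CH:5]=[CH2:7])=[CH2:4].O=C[CH:8]=[CH2:6]>>CCC[C:2]1=[CH:5][CH2:7][C@H:8](C=O)[CH2:6][CH2:4]1`.

As drawn, from left to right, this step is a Diels-Alder reaction.

Partner A is `[CH2:7]=[CH:5][C:2](=[CH2:4])CCC`, which bears C2, C4, C5 and C7, and partner B is `[CH2:6]=[CH:8]C=O`, which bears C6 and C8.

I read the drawing atom by atom. C2 carries the propyl group. C8 carries the formyl group. C4, C7 and C6 are methylene ends. Two bonds form: C7-C8 and C4-C6. A ring of six atoms closes, running C2, C5, C7, C8, C6, C4. C5-C2 rises to a double bond. C7-C5 drops to a single bond. C2-C4 drops to a single bond. C8-C6 drops to a single bond. That much is plain from the drawing. How far each bond has come at the top of the path is something the drawing leaves open.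

Here the forecaster went on by reasoning alone. The forecaster reasoned that the propyl group would enrich the diene end C4. It reasoned that the formyl group would drain density from C6 rather than C8. It thought that these two ends would join most strongly. So the new bonds should form unequally. C4-C6 should be the shorter and more advanced bond. C7-C8 should lag at the carbon bearing the formyl group. Both should stand beyond a formed single bond. The forecaster expected a strongly exothermic step. The forecaster concluded that the transition state would be early. The forecaster reasoned that joining two separate molecules would add a large entropic penalty to the free-energy barrier.

Now the calculation, one item at a time. I begin with the bond between C4 and C6. The optimised structure has C4-C6 measuring 2.06 Å at the transition state. The forecast of 2.12 Å for C4-C6 is 0.06 Å longer than the calculated value and counts as a hit.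

Now the other new bond. At the saddle point I find C7-C8 measuring 2.59 Å. The forecast of 2.50 Å for C7-C8 is 0.09 Å shorter than the calculated value and counts as a hit.

The finished ring has C4-C6 measuring 1.54 Å at the product end of the path and C7-C8 measuring 1.56 Å.

Next question: how far have the bonds come? Here by bond order is meant the Wiberg bond order in the IAO basis, by charge the IAO charge, at B3LYP-D3(BJ)/def2-SVP. The two new bonds show a bond order of 0.46 for C4-C6 at the transition state and a bond order of 0.21 for C7-C8. C4-C6 has made 45% of its change in bond order, and C7-C8 has made 22% of its change in bond order. The old frame of partner A shows a bond order of 1.30 for C5-C2, a bond order of 1.62 for C7-C5 and a bond order of 1.43 for C2-C4. On partner B I find a bond order of 1.45 for C8-C6. On average the two forming bonds stand at 33% of their change in bond order. The blind forecast that the transition state would be early holds: the transition state is early.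

What about the sequence along the path? Along the path the bonds change in one stage. Along the path C4-C6 changes before C7-C8. The saddle point has a single imaginary frequency of 409i cm-1. C4-C6 makes up 74% of the stretching of the two forming bonds in the imaginary mode, and C7-C8 makes up 26% of the stretching of the two forming bonds in the imaginary mode.

I turn to the electrons. Partner A has given up 0.14 e of charge at the transition state, and partner B has taken up 0.14 e of charge at the transition state. The frontier orbitals come next. The calculation places the HOMO of partner A at -6.4 eV at B3LYP-D3(BJ)/def2-SVP and the LUMO of partner B at -2.1 eV at B3LYP-D3(BJ)/def2-SVP. On the other pairing it places the HOMO of partner B at -7.2 eV at B3LYP-D3(BJ)/def2-SVP and the LUMO of partner A at -0.9 eV at B3LYP-D3(BJ)/def2-SVP. The gap from the HOMO of partner A to the LUMO of partner B at B3LYP-D3(BJ)/def2-SVP, 4.3 eV, is smaller than the gap from the HOMO of partner B to the LUMO of partner A at B3LYP-D3(BJ)/def2-SVP, 6.3 eV.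

Now the energies, and I fix their terms once. Unless something else is named, an energy here is a free energy (low modes after Grimme, 1 atm) at ωB97M-V/def2-TZVP on geometries from B3LYP-D3(BJ)/def2-SVP in the gas phase and a barrier is counted from the separated molecules. This step's numbers are for its exo transition state, which lies above the endo one.

I take the cost of reaching the saddle geometry piece by piece, and electronic energy comes up for that. The 16.5 kcal/mol of electronic energy to distort partner A, the 10.0 kcal/mol of electronic energy to distort partner B and the electronic interaction energy of -16.9 kcal/mol between them add up to the barrier of 9.6 kcal/mol in electronic energy above the separated molecules at B3LYP-D3(BJ)/def2-SVP in the gas phase.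

I still want the two ends of the step. Between them stands a -27.4 kcal/mol reaction energy between the separate, relaxed molecules of the two sides, in free energy (low modes after Grimme, 1 atm) at ωB97M-V/def2-TZVP//B3LYP-D3(BJ)/def2-SVP in the gas phase.

One number remains, the height of the climb itself. The calculation lands on a barrier that comes to 31.8 kcal/mol above the separated molecules, in free energy (low modes after Grimme, 1 atm) at ωB97M-V/def2-TZVP//B3LYP-D3(BJ)/def2-SVP in the gas phase. The blind forecast of 24.0 kcal/mol for the barrier in free energy (low modes after Grimme, 1 atm) above the separated molecules at ωB97M-V/def2-TZVP//B3LYP-D3(BJ)/def2-SVP in the gas phase lies 7.8 kcal/mol under the calculated value.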